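Start with what you can read off the drawn reaction, `C[C:8](=O)[O:3][N-:1][C:5](=[O:6])[CH2:9]c1ccoc1>>C[C:8](=O)[O-:3].c1cc([CH2:9][N:1]=[C:5]=[O:6])co1`. N1 carries the formal negative charge. It is bonded to O3, which bears the acetyl carbon C8, and to the carbonyl carbon C5. C5 holds O6 and the methylene carbon C9, and C9 is attached to a furan ring. Which bonds change? As drawn, C9-N1 forms, while C9-C5 and N1-O3 break. C5-N1 rises to a double bond.

As drawn, from left to right, this step is a Lossen rearrangement of an O-acyl hydroxamate anion to an isocyanate and a carboxylate ion.

What should the structures alone suggest to you? The forecaster pictured a single concerted transition state. It reasoned that the lone pair on N1 would push into the new nitrogen-carbon double bond. It reasoned too that acetate should be a good leaving group, since its negative charge would spread over two oxygens. The forecaster expected C9 to migrate reasonably well, since the furan ring should take up a little of the partial positive charge on that carbon. It expected a barrier below that of a plain alkyl migrating group. And where should the step end? The forecaster expected the step to be clearly downhill. It reasoned that the two strong double bonds of the isocyanate and the freed carboxylate should more than repay the weak nitrogen-oxygen bond and the carbon-carbon bond.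

So how high is the climb? One saddle point can be quoted as several different numbers, all of them correct, so you must first fix the terms. What follows is electronic energy at ωB97M-V/def2-TZVP on geometries from B3LYP-D3(BJ)/ma-def2-SVP (with p functions on hydrogen) in a conductor-like polarizable continuum model of water wherever nothing else is named, with each barrier counted from the reactant at its lowest located minimum; the geometries were optimised in that medium too. The calculation gives a 30.9 kcal/mol barrier in electronic energy above the reactant at its lowest located minimum at ωB97M-V/def2-TZVP//B3LYP-D3(BJ)/ma-def2-SVP (with p functions on hydrogen) in a conductor-like polarizable continuum model of water. The blind forecast of 21.0 kcal/mol for the barrier in electronic energy above the reactant at its lowest located minimum at ωB97M-V/def2-TZVP//B3LYP-D3(BJ)/ma-def2-SVP (with p functions on hydrogen) in a conductor-like polarizable continuum model of water lies 9.9 kcal/mol under the calculated value.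

Keep that number as your starting point, and now bring in the vibrations, one kind of energy at a time. What does zero-point energy do? You get a 27.9 kcal/mol barrier in electronic energy with zero-point energy above the reactant at its lowest located minimum at ωB97M-V/def2-TZVP//B3LYP-D3(BJ)/ma-def2-SVP (with p functions on hydrogen) in a conductor-like polarizable continuum model of water. Enthalpy comes next, with a 28.6 kcal/mol barrier in enthalpy above the reactant at its lowest located minimum at ωB97M-V/def2-TZVP//B3LYP-D3(BJ)/ma-def2-SVP (with p functions on hydrogen) in a conductor-like polarizable continuum model of water. Free energy brings a 26.5 kcal/mol barrier in free energy (harmonic, 1 atm) above the reactant at its lowest located minimum at ωB97M-V/def2-TZVP//B3LYP-D3(BJ)/ma-def2-SVP (with p functions on hydrogen) in a conductor-like polarizable continuum model of water. Change the standard state and you have a 26.5 kcal/mol barrier in free energy (harmonic, 1 M) above the reactant at its lowest located minimum at ωB97M-V/def2-TZVP//B3LYP-D3(BJ)/ma-def2-SVP (with p functions on hydrogen) in a conductor-like polarizable continuum model of water.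

What about the soft vibrations? The treatment of low modes after Grimme gives each vibration an entropy between that of a harmonic oscillator and that of a free rotor, closer to the rotor the softer the vibration, while zero-point energy and enthalpy stay harmonic. With that treatment you find a 27.0 kcal/mol barrier in free energy (low modes after Grimme, 1 atm) above the reactant at its lowest located minimum at ωB97M-V/def2-TZVP//B3LYP-D3(BJ)/ma-def2-SVP (with p functions on hydrogen) in a conductor-like polarizable continuum model of water. The other standard state gives a 27.0 kcal/mol barrier in free energy (low modes after Grimme, 1 M) above the reactant at its lowest located minimum at ωB97M-V/def2-TZVP//B3LYP-D3(BJ)/ma-def2-SVP (with p functions on hydrogen) in a conductor-like polarizable continuum model of water.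

And what if you change the method and leave the geometries alone? Keeping the structures of the saddle point and of the minima on both sides as B3LYP-D3(BJ)/ma-def2-SVP (with p functions on hydrogen) gave them, the barrier in electronic energy above the reactant at its lowest located minimum in a conductor-like polarizable continuum model of water is 26.1 kcal/mol at B3LYP-D3(BJ)/ma-def2-SVP (with p functions on hydrogen), 23.1 kcal/mol at B3LYP-D3(BJ)/def2-TZVP, 29.8 kcal/mol at ωB97X-D/def2-TZVP and 30.9 kcal/mol at ωB97M-V/def2-TZVP.

Where does the step lead? The path ends with a -32.6 kcal/mol reaction energy in electronic energy between the minima at the two ends of the path at B3LYP-D3(BJ)/ma-def2-SVP (with p functions on hydrogen) in a conductor-like polarizable continuum model of water. The calculation also shows a -28.3 kcal/mol reaction energy in electronic energy between the minima at the two ends of the path at ωB97M-V/def2-TZVP//B3LYP-D3(BJ)/ma-def2-SVP (with p functions on hydrogen) in a conductor-like polarizable continuum model of water. It further holds a -23.3 kcal/mol reaction energy in electronic energy between the separate, relaxed molecules of the two sides at ωB97M-V/def2-TZVP//B3LYP-D3(BJ)/ma-def2-SVP (with p functions on hydrogen) in a conductor-like polarizable continuum model of water. The blind forecast of -25.0 kcal/mol for the reaction energy in electronic energy between the separate, relaxed molecules of the two sides at ωB97M-V/def2-TZVP//B3LYP-D3(BJ)/ma-def2-SVP (with p functions on hydrogen) in a conductor-like polarizable continuum model of water lies 1.7 kcal/mol under the calculated value and counts as a hit.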